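`CCC[N@@H+:7](C)[BH3-:9].[CH2:6]=[O:5]`

The nitrogen N7 carries a propyl group, a methyl group, the hydrogen H7 and the boron B9. B9 carries three hydrogens, and one of them is named H9. As drawn, N7 has a formal positive charge and B9 a formal negative charge, and the two atoms are bonded to one another, so H7 and H9 stand on neighbouring atoms. The second molecule is formaldehyde, with the carbon C6 bearing two hydrogens and joined by a double bond to the oxygen O5, which bears none.

The reaction as drawn is `CCC[N@@H+:7](C)[BH3-:9].[CH2:6]=[O:5]>>CCC[N:7](C)[BH2:9].[CH3:6][OH:5]`. The step drawn here, read from left to right, is a transfer of two hydrogens from an amine borane to a carbonyl group.

Reading the two sides against each other gives the bond changes. H7-O5 and H9-C6 are the two bonds that form; H7-N7 and B9-H9 are the two that break. C6-O5 drops to a single bond. On the right, N7 holds the propyl group, the methyl group and B9 and has no formal charge; B9 holds two hydrogens and has no formal charge either. C6 now bears three hydrogens, the former H9 among them, and O5 bears the former H7. Each of the two hydrogens has thus changed its partner: H7 goes from nitrogen to oxygen, H9 from boron to carbon.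

The path needs two conventions. Unless something else is named, barriers are counted from the complex of the two partners and given in electronic energy, in the gas phase, at B3LYP-D3(BJ)/def2-SVP. By bond order is meant the Wiberg bond order in the IAO basis, by charge the IAO charge. What lengths and bond orders do H7-O5, H9-C6, H7-N7 and B9-H9 have on the way up from the reactant end? The point at 24% of the stretch of the path in which the bonds change has an electronic energy at B3LYP-D3(BJ)/def2-SVP in the gas phase of 7.2 kcal/mol above the complex of the two partners, with 1.60 Å for H7-O5 (bond order 0.13), 1.69 Å for H9-C6 (0.20), 1.05 Å for H7-N7 (0.75), 1.27 Å for B9-H9 (0.75).

Where does the transition state lie on this path? The transition state comes at 41% of the stretch of the path in which the bonds change. The path has a single stage.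

And how far have the bond changes come there, judged over all four bonds that form or break? Judged by how far the bond changes have come at the transition state, 38% on average (under 40% early, over 60% late), the transition state is early; the per cent of the stretch says where it lies on the way, which is another measure.

How high is that transition state? The calculation finds a barrier that comes to 9.3 kcal/mol in electronic energy above the complex of the two partners at B3LYP-D3(BJ)/def2-SVP in the gas phase. Beside it stands a barrier that comes to 14.1 kcal/mol in electronic energy above the complex of the two partners at ωB97M-V/def2-TZVP//B3LYP-D3(BJ)/def2-SVP in the gas phase.

H7 and H9 are the atoms to watch next, with N7 and B9 on the side they leave. What remains of H7-N7 and B9-H9 further along the path? The point at 50% of the stretch of the path in which the bonds change has an electronic energy at B3LYP-D3(BJ)/def2-SVP in the gas phase of 4.8 kcal/mol above the complex of the two partners, with 1.13 Å for H7-O5 (bond order 0.55), 1.21 Å for H9-C6 (0.68), 1.37 Å for H7-N7 (0.33), 1.52 Å for B9-H9 (0.28).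

At 50% of that stretch the path is not yet at its end: the energy there lies 25.2 kcal/mol above the minimum at the product end of the path. The calculation gives a reaction energy of -20.4 kcal/mol in electronic energy between the minima at the two ends of the path at B3LYP-D3(BJ)/def2-SVP in the gas phase.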